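`c1(N2CCC(C(O)=O)CC2)nc2c(ccc([N+](=O)[O-])c2)[n:1][c:7]1[N:4]1[CH2:2][CH2:3][CH:8]([CH2:6][CH2:5]1)[C:9](=O)O`

I begin with what sits beside the moving ring. N4 is bonded to C7, a carbon of a quinoxaline core. The next core carbon carries a second piperidine, and N1 lies on the other side of C7. C8 carries C9, the carbon of a carboxylic acid. The nitro group sits on the benzo ring, far from N4, and I set it aside.

`c1(N2CCC(C(O)=O)CC2)nc2c(ccc([N+](=O)[O-])c2)[n:1][c:7]1[N:4]1[CH2:2][CH2:3][CH:8]([CH2:6][CH2:5]1)[C:9](=O)O`

The drawing holds two piperidine rings, each with an acid group. Only the labelled ring moves. I trace C3-C2-N4-C5-C6-C8 and see that C8 joins C3, giving one ring. No bond forms or breaks: this is a piperidine ring moving out of its chair. I fix the substituent at the start. In the chair, C9 on C8 is equatorial. Coordinates and energies come from OrbMol v2 (a neural network potential). Now I turn to the forecast, made from the drawing alone.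

The forecaster started from the saturated carbon ring of the same size and took that parent's usual costs for the barrier and the twist-boat. It reasoned that N4, bonded to the electron-poor ring, shared its lone pair in part and sat flatter, which weakened the torsional preferences about C2-N4 and C5-N4 and made the eclipsing at the barrier a little cheaper. It added that the neighbouring piperidine blocked full coplanarity, which kept this effect partial. That crowding strained C2 and C5 in the chair, and the forecaster judged that the twist form could relieve some of it by moving those methylene groups away, with N1 posing little hindrance on the other side. It expected C9, starting equatorial, to settle into a pseudo-equatorial or isoclinal position in the twist-boat at a small penalty. The acid could reach toward N4 across the ring, but this weak acceptor offered at most slight stabilisation. It therefore forecast a barrier slightly under the parent's and an endpoint clearly uphill.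

Then I open the calculation. What are the ends of this step? The ring starts as a chair and ends as a twist-boat. What happens at N4 along the path? The angle sum at N4 is about 350° in the chair, 357° in the transition structure and about 345° in the twist-boat. And the ring as a whole? The total pucker of the ring reads 0.58 Å in the transition state, against 0.56 Å in the chair and 0.79 Å in the twist-boat. What about the bond to the core? At the saddle point the departure from flat about N4-C7 comes to about 30°. Now I turn to the energies and fix my reference. Gas-phase electronic energy is meant, counted from the starting form. The ring climbs over a 10.0 kcal/mol barrier. The path started from a single starting conformer. I set the forecast beside it. On the barrier the forecaster gave 9.5 kcal/mol, which is 0.5 kcal/mol too low. Where does the step finish? The step ends 4.9 kcal/mol above its start. On end minus start the forecaster said 4.8 kcal/mol, which is 0.1 kcal/mol too low. The twist-boat sits behind a return barrier of 5.1 kcal/mol. I add two notes. The potential approximates ωB97M-V/def2-TZVPD. The last note concerns the path. The opposite chair lies beyond this step and was not computed.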